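`C[C@@H:6]1[CH2:1][C:2](c2c(F)c(F)c(F)c(F)c2F)=[N:8]1>>C/[CH:6]=[N:8]\[C:2](c1c(F)c(F)c(F)c(F)c1F)=[CH2:1]`

`CCC(=O)[C:2]1=[N:8][C@H:6](C)[CH2:1]1>>CCC(=O)[C:2](/[N:8]=[CH:6]\C)=[CH2:1]`

One class holds both reactions shown: taken from left to right as drawn, either one is a four-electron ring opening of a 1-azetine.

Single change between the two: the group on C2. In the pentafluorophenyl member, C2 carries a benzene ring with five fluorines, attached through a ring carbon. In the propanoyl member, C2 carries a carbonyl carbon that also bears an ethyl group. Everything else in the drawing is the same for both, so the bond changes get told once.

Left-hand side: a four-membered ring of C1, C2, N8 and C6, with the double bond between C2 and N8. C1 is a ring methylene, and C6 is a stereocentre bearing a methyl group and a hydrogen. Right-hand side: no ring, just the open chain C1, C2, N8, C6, with C1 as a methylene end. C6 is no longer a stereocentre.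

Bond changes: C1-C6 breaks. C1-C2 rises to a double bond. N8-C6 rises to a double bond. C2-N8 drops to a single bond.

Where the changed group sits: directly on C2 on both sides, so on an atom whose bonds change. C1 and N8 are the neighbours of C2. C6 lies across the ring from C2 on the left-hand side, and on the right-hand side N8 stands between C2 and C6.

For both members the reaction energy is taken between the reactant and the product, each at its lowest located minimum, right-hand side less left-hand side; lower means further towards the negative; at 1.0 kcal/mol or less apart, two reaction energies are too close to call; what is compared throughout is the reaction energy at B3LYP-D3(BJ)/def2-SVP in the gas phase; structures are not part of the comparison: reactants and products are those of B3LYP-D3(BJ)/def2-SVP, and so are the harmonic frequencies; the zero-point-corrected energy of a molecule is its electronic energy together with what its harmonic vibrations hold at absolute zero.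

The reaction energies in electronic energy are -3.4 kcal/mol (the pentafluorophenyl member) and -6.4 kcal/mol (the propanoyl member), so that the propanoyl member lies 3.0 kcal/mol lower.

The pentafluorophenyl member's reaction energy in the zero-point-corrected energy amounts to -4.4 kcal/mol, the propanoyl member's to -7.3 kcal/mol; the two differ by 2.9 kcal/mol, with the propanoyl member the lower.

The propanoyl member's reaction energy less the pentafluorophenyl member's equals the energy of an exchange on paper, in which the propanoyl member's reaction runs forwards and the pentafluorophenyl member's backwards.

From electronic energy to the zero-point-corrected energy, -1.0 kcal/mol is the shift of the pentafluorophenyl member's reaction energy and -0.9 kcal/mol that of the propanoyl member's; the difference between the two changes by 0.1 kcal/mol, from -3.0 kcal/mol to -2.9 kcal/mol.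

The count for this class covers 313 pairs built from 264 reactions: the median shift of a reaction energy is 0.9 kcal/mol in size, the median change of a difference 0.2 kcal/mol; eight in ten differences change by 0.3 kcal/mol or less; for the 232 pairs that can be ranked in electronic energy, the ranking in the zero-point-corrected energy is the same in 228, reversed in none and too close to call in 4; this pair was itself counted.

For a pair of the class that was not counted, take the difference as it stands in electronic energy and use that value in the zero-point-corrected energy: eight pairs out of ten stay within 0.3 kcal/mol; the lower member stays the lower in 228 of 232 pairs that can be ranked; for a single reaction energy the median shift is 0.9 kcal/mol, two times the difference's 0.2 kcal/mol or more; agreement between the two settings is counted; the accuracy of the harmonic treatment is a separate matter.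

This pair's own difference changes by 0.1 kcal/mol between the two settings, within the rule's 0.3 kcal/mol; the ranking is the same both times: the propanoyl member lies lower in electronic energy and in the zero-point-corrected energy.

How often such an estimate holds was counted on some computed cases of the class; for further cases it may hold less often.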